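Study notes, sulfide plus aldehyde. In `C/[CH:8]=[CH:9]/[CH:6]=[O:4]` the methyl group sits on C8, C8 is double-bonded to C9, and C9 is joined through C6 to the carbonyl oxygen O4. In `CS/[CH:5]=[CH:7]/C` the methylthio group sits on C5, the methyl group sits on C7, and C5 is double-bonded to C7. The step as drawn: `C/[CH:8]=[CH:9]/[CH:6]=[O:4].CS/[CH:5]=[CH:7]/C>>CS[C@H:5]1[O:4][CH:6]=[CH:9][C@@H:8](C)[C@@H:7]1C`. Two bonds form, C8-C7 and O4-C5. As drawn, C6-O4 drops to a single bond, C7-C5 drops to a single bond, C8-C9 drops to a single bond, and C9-C6 rises to a double bond. The drawn ring holds six atoms, O4, C5, C7, C8, C9 and C6, and C5 ends up carrying both sulfur and O4.

As drawn, from left to right, this step is a hetero-Diels-Alder reaction of a heterodiene with an alkene. The donor group on the alkene sits under the heterodiene's two inner atoms, and the group on the alkene's other carbon points away from them.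

From the structures one would expect the sulfur lone pair to push electron density onto C7. The forecaster reasoned that the carbonyl oxygen would drain density from C8 and that C8 would be the most electrophilic site. It expected C8-C7 to move first, with O4-C5 closing only once that bond had advanced. The forecaster argued that a zwitterion would be too poorly stabilised to be a stationary point, so it expected one lopsided stage with a single saddle point. The forecaster concluded that the transition state would be early, with O4-C5 still open. The forecaster reasoned that neutral uncatalysed partners should react slowly. It thought the methylthio group would help, while the lost conjugation of the aldehyde partner would keep the barrier up.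

Conventions first: the setting, unless another is named: electronic energy, B3LYP-D3(BJ)/def2-SVP, the gas phase, with a barrier measured from the complex of the two partners. Note for later: the charges are IAO charges and the bond orders are of Wiberg's kind, in the IAO basis.

Atoms to watch: C8 and C7, then O4 and C5. Once 3% of the stretch of the path in which the bonds change lies behind, the electronic energy at B3LYP-D3(BJ)/def2-SVP in the gas phase has come to 7.3 kcal/mol above the complex of the two partners; C8-C7 measures 2.54 Å (bond order 0.09), O4-C5 measures 2.74 Å (0.03).

Where does the transition state lie? 42% of the stretch of the path in which the bonds change lies before the transition state. The blind forecast that the transition state would be early holds: judged by how far the bond changes have come, the transition state is early.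

How high is the climb? The calculation finds a barrier of 23.8 kcal/mol at ωB97M-V/def2-TZVP//B3LYP-D3(BJ)/def2-SVP in the gas phase, in electronic energy, above the complex of the two partners. Beside it stands a barrier of 20.9 kcal/mol at B3LYP-D3(BJ)/def2-SVP in the gas phase, in electronic energy, above the complex of the two partners. The blind forecast of 22.0 kcal/mol for the barrier in electronic energy above the complex of the two partners at B3LYP-D3(BJ)/def2-SVP in the gas phase turned out 1.1 kcal/mol too high, which counts as a hit.

Do C8-C7 and O4-C5 change together or one after the other? C8-C7 reaches half of its change at 36% of the stretch of the path in which the bonds change, and O4-C5 reaches half of its change at 72% of that stretch. At the transition state, C8-C7 is further along than O4-C5. On the sequence: the blind forecast that C8-C7 would change before O4-C5 along the path holds: along the path O4-C5 lags behind C8-C7. As for the shape of the path, the forecast that the path would run in one stage holds: along the path the bonds change in one stage.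

Now C8-C7 and O4-C5 again. Once 98% of the stretch of the path in which the bonds change lies behind, the electronic energy at B3LYP-D3(BJ)/def2-SVP in the gas phase has come to 3.0 kcal/mol below the complex of the two partners; C8-C7 measures 1.57 Å (bond order 0.95), O4-C5 measures 1.60 Å (0.83).

From the point at 98% of that stretch the energy has 15.3 kcal/mol yet to fall to the minimum at the product end of the path. The step comes with a -18.3 kcal/mol reaction energy at B3LYP-D3(BJ)/def2-SVP in the gas phase, in electronic energy, between the minima at the two ends of the path.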